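`C[Si](C)(C)/[CH:9]=[CH:6]/[CH2:4][SiH2:8]C`

Take the left-hand structure as a synthetic chemist would, group by group. C9 carries a trimethylsilyl group and one hydrogen, and it is double-bonded to C6. C6 is joined to C4, a methylene carbon, and C4 carries Si8. Si8 is a second silicon, with one methyl group and two hydrogens on it. So the molecule has two silicon atoms at opposite ends of a three-carbon chain, and the alkene sits next to the trimethylsilyl group.

Here is the reaction as drawn: `C[Si](C)(C)/[CH:9]=[CH:6]/[CH2:4][SiH2:8]C>>C[Si](C)(C)[C@H:9]([SiH2:8]C)[CH:6]=[CH2:4]`. As drawn, from left to right, this step is a 1,3-silyl shift of an allylsilane.

Compare the two sides. Si8-C9 forms and Si8-C4 breaks. C4-C6 rises to a double bond, and C6-C9 drops to a single bond. Si8 starts on C4 and has to reach C9, two carbons along the chain. The trimethylsilyl group stays on C9, and the methyl group stays on Si8. The count of atoms is the same on both sides, so this is an isomerisation. On the right-hand side C9 bears four different groups: a hydrogen, the trimethylsilyl group, the silyl group with Si8, and a vinyl group made of C6 and C4. So a new stereocentre appears at C9, and C4 becomes the terminal methylene of that vinyl group.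

Energies and bond orders come next, and two conventions hold for them. The setting, unless another is named: electronic energy, B3LYP-D3(BJ)/def2-SVP, the gas phase; a barrier is measured from the minimum at the reactant end of the path. Also, the charges are IAO charges and the bond orders are of Wiberg's kind, in the IAO basis.

Look at Si8 and its two carbon neighbours, C4 and C9. At 24% of the stretch of the path in which the bonds change the electronic energy at B3LYP-D3(BJ)/def2-SVP in the gas phase is 36.5 kcal/mol above the minimum at the reactant end of the path, with Si8-C9 at 2.60 Å (bond order 0.08), Si8-C4 at 2.06 Å (0.62).

Where does the transition state lie? The transition state is reached at 50% of the stretch of the path in which the bonds change.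

How high is the barrier on this path? The calculation gives a 46.8 kcal/mol barrier in electronic energy above the minimum at the reactant end of the path at B3LYP-D3(BJ)/def2-SVP in the gas phase. Beside it stands a 44.9 kcal/mol barrier in electronic energy above the minimum at the reactant end of the path at ωB97M-V/def2-TZVP//B3LYP-D3(BJ)/def2-SVP in the gas phase.

How far have the bond changes come at that point? Judged by how far the bond changes have come at the transition state, 51% on average (under 40% early, over 60% late), the transition state is central; the per cent of the stretch says where it lies on the way, which is another measure. Along the path the bonds change in one stage.

Back to Si8 and the same two carbons, C4 and C9. At 100% of the stretch of the path in which the bonds change the electronic energy at B3LYP-D3(BJ)/def2-SVP in the gas phase is 19.9 kcal/mol above the minimum at the reactant end of the path, with Si8-C9 at 1.97 Å (bond order 0.80), Si8-C4 at 2.91 Å (0.04).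

The path goes on beyond the point at 100% of that stretch: the energy there is still 20.8 kcal/mol above the minimum at the product end of the path. The step as a whole comes out with a reaction energy of -0.9 kcal/mol in electronic energy between the minima at the two ends of the path at B3LYP-D3(BJ)/def2-SVP in the gas phase.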